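`C[NH:6][CH2:2][C@@H:8](C)[O:7]N`

Which bonds have to be made and broken between C2, C8, N6 and O7 in `C[NH:6][CH2:2][C@@H:8](C)[O:7]N>>C[NH:6][C@@H:8](C)[CH2:2][O:7]N`? The steps of one class all share one pattern of changing bonds between the same elements; in this step a carbon-nitrogen bond forms, a carbon-oxygen bond forms, a carbon-nitrogen bond breaks and a carbon-oxygen bond breaks; the members are steps that start from one molecule, taken from two public data sets and computed anew. Of a structure only the changing bonds, and which of them have an atom in common, decide on membership; 10 non-hydrogen atoms is the largest member's size.

What does the reactant hold at these four atoms? It is an open chain with no ring and no formal charge, and C2 and C8 are neighbouring saturated carbons. C2 is a methylene carbon and carries N6, the nitrogen of a secondary amine. N6 bears a methyl group and one hydrogen. C8 carries a methyl group, one hydrogen and O7. O7 links C8 to a second nitrogen, an amino group that is bonded to O7 alone.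

Which partners change? At C8, C8-O7 breaks and C8-N6 forms. At C2, C2-N6 breaks and C2-O7 forms. The four changing bonds therefore lie among two carbons, one nitrogen and one oxygen.

What shape do the reacting atoms take on the way? At the saddle point, C2, C8, N6 and O7 form a ring of four atoms.

What is new in the product? C8 now bears N6 beside its methyl group and hydrogen, and the methylene carbon C2 bears O7.

Counted from the minimum at the reactant end of the path: electronic energies, gas phase, geometries from B3LYP-D3(BJ)/def2-SVP throughout. 85.1 kcal/mol at M06-2X/def2-TZVP, 83.8 kcal/mol at ωB97M-V/def2-TZVP: this step's barrier moves by -1.3 kcal/mol between the two. Eight of ten of the 107 steps of its class computed alike show a move between -3.6 kcal/mol and -0.8 kcal/mol, with a median of -2.1 kcal/mol: this step lies inside that span. For a next step of this class computed alike: add the class's median to the barrier at M06-2X/def2-TZVP and allow for 1.5 kcal/mol: in eight of ten or more of these steps the sum lay that near the barrier at ωB97M-V/def2-TZVP. Taken as it is, this step's barrier at M06-2X/def2-TZVP misses the one at ωB97M-V/def2-TZVP by 1.3 kcal/mol; the class's median added gives a sum of 83.0 kcal/mol, 0.8 kcal/mol away: within the allowance. This step is itself among the 107 steps counted.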